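Exam question: follow the reaction below along its computed path, from the reactant end to the product end. The reaction as drawn is `C[Si](C)(C)C[N:9]=[N+:8]=[N-:7].FC[C:3]#[CH:1]>>C[Si](C)(C)C[n:9]1[n:8][n:7][c:3](CF)[cH:1]1`. As drawn, from left to right, this step is a 1,3-dipolar cycloaddition of an azide to an alkyne.

At the reactant end stand the two partners, the azide `C[Si](C)(C)C[N:9]=[N+:8]=[N-:7]` and the alkyne `FC[C:3]#[CH:1]`. In the azide, three nitrogen atoms form a chain: N9 carries the methylene group that links it to the silicon atom with its three methyl groups, N8 is the middle atom with a formal positive charge, and N7 is the terminal atom with a formal negative charge. N9-N8 and N8-N7 are both drawn as double bonds. In the alkyne, C1 is the terminal carbon and bears the hydrogen, C3 bears the fluoromethyl group, and C1-C3 is drawn as a triple bond. The drawn product is `C[Si](C)(C)C[n:9]1[n:8][n:7][c:3](CF)[cH:1]1`. It holds a ring of five atoms: N9, N8, N7, C3 and C1. The silicon-bearing methylene group stays on N9, the fluoromethyl group stays on C3 and the hydrogen stays on C1. Two bonds form, N9-C1 and N7-C3, and each joins an end of the azide chain to a carbon of the alkyne. N9-N8, N8-N7 and C1-C3 are ring bonds in the drawn product.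

The questions that come next need their conventions. The level is B3LYP-D3(BJ)/def2-SVP in the gas phase, the energies are given in electronic energy and a barrier is counted from the complex of the two partners, unless something else is named. Bond orders are Wiberg bond orders in the IAO basis and charges are IAO charges.

Where does the transition state lie? The transition state lies at 30% of the stretch of the path in which the bonds change. Look at N9 and C1, and at N7 and C3, there: once 30% of the stretch of the path in which the bonds change lies behind, the electronic energy at B3LYP-D3(BJ)/def2-SVP in the gas phase has come to 15.6 kcal/mol above the complex of the two partners; N9-C1 measures 2.15 Å (bond order 0.29), N7-C3 measures 2.25 Å (0.26). For this step the calculation gives a barrier that comes to 15.6 kcal/mol above the complex of the two partners, in electronic energy at B3LYP-D3(BJ)/def2-SVP in the gas phase. Beside it stands a barrier that comes to 19.5 kcal/mol above the complex of the two partners, in electronic energy at ωB97M-V/def2-TZVP//B3LYP-D3(BJ)/def2-SVP in the gas phase.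

How far have the bond changes come at the transition state? Judged by how far the bond changes have come at the transition state, 21% on average (under 40% early, over 60% late), the transition state is early; the per cent of the stretch says where it lies on the way, which is another measure.

Do N9-C1 and N7-C3 change together or one after the other? Along the path N9-C1 and N7-C3 change together. N9-C1 and N7-C3 are about equally far along at the transition state. Along the path the bonds change in one stage.

Now the atoms N9, C1, N7 and C3 once more: once 97% of the stretch of the path in which the bonds change lies behind, the electronic energy at B3LYP-D3(BJ)/def2-SVP in the gas phase has come to 50.9 kcal/mol below the complex of the two partners; N9-C1 measures 1.45 Å (bond order 1.17), N7-C3 measures 1.42 Å (1.24). From the point at 97% of that stretch the energy has 23.7 kcal/mol yet to fall to the minimum at the product end of the path. The step has a -74.6 kcal/mol reaction energy between the minima at the two ends of the path, in electronic energy at B3LYP-D3(BJ)/def2-SVP in the gas phase.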